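What the forecaster could see was limited to the drawn structures, the list of bonds that change, and the method and medium of the calculation to come. What stayed hidden was every computed quantity: energies, distances, bond orders and charges alike. The case itself is quickly described. The labelled reaction is `[H]/[N:7]=[NH+:6]/[CH2-:8].O1[CH2:5][CH2:1]1>>O1[CH2:5][NH:7][NH:6][CH2:8][CH2:1]1`, and partner A is `[H]/[N:7]=[NH+:6]/[CH2-:8]`, which bears N6, N7 and C8, and partner B is `[CH2:1]1[CH2:5]O1`, which bears C1 and C5. Partner A is a chain of three heavy atoms, drawn with a formal negative charge on the methylene carbon C8 and a formal positive charge on the central nitrogen N6. Partner B is a ring of three atoms, two methylene carbons and an oxygen. In the step under discussion C1-C8 forms and C5-N7 forms, while C5-C1 breaks. The oxygen stays bonded to both carbons throughout, so the product `C1COCNN1` is a ring of six atoms.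

The forecaster reasoned that the step is akin to a cycloaddition in which one partner offers a sigma bond where a pi bond would usually serve. It argued that a sigma bond should be harder to engage, so that the barrier should exceed that of an ordinary addition of such a three-atom unit to an alkene. The forecaster thought that the release of the small ring and the making of two new sigma bonds would bring the barrier down again to some degree. For the geometry, the forecaster assumed that C5-C1 would need to be stretched considerably, since the two carbons could only then accept their new partners. The forecaster pictured C8 as a strongly nucleophilic terminus (probably a mistake, since the more nucleophilic end of this azomethine imine is the nitrogen N7), and it expected the forming C1-C8 contact to be shorter than is usual for a cycloaddition while still incomplete. Because making and breaking were both thought to be about midway, the forecaster concluded that the transition state should be central.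

The discussion now turns to the calculation, beginning with geometry. At the saddle point the reacting atoms form a ring of five atoms. The new carbon-carbon contact is located with C1-C8 measuring 2.24 Å at the transition state, against C1-C8 measuring 1.55 Å at the product end of the path. On this distance, the blind forecast of 2.15 Å for C1-C8 at the transition state is 0.09 Å shorter than the calculated value and counts as a hit. The second new contact appears with C5-N7 measuring 2.18 Å; no estimate was committed for it. The bond of partner B that has to open starts with C5-C1 measuring 1.47 Å at the reactant end of the path and is found with C5-C1 measuring 1.84 Å at the transition state. The forecast of 2.02 Å for C5-C1 is 0.18 Å longer than the calculated value.

A distance alone says nothing about how the electrons are shared, and for that question a convention is needed: bond orders are Wiberg bond orders in the IAO basis and charges are IAO charges, at B3LYP-D3(BJ)/def2-SVP. With it, the bond order of C1-C8 at the transition state, 0.39, and that of C5-N7, 0.38, are about the same. The opening ring bond retains a C5-C1 bond order of 0.55 at the transition state. Within partner A the optimised structure has a C8-N6 bond order of 1.33 and an N7-N6 bond order of 1.25. The exchange of charge between the two molecules can be stated in one line: partner A has given up 0.06 e of charge at the transition state. By the same convention, the three forming and breaking bonds have made 41% of their change in bond order on average at the transition state, accompanied by a synchronicity of 0.94 at the transition state. Regarding the place of the saddle point along the path, the blind forecast that the transition state would be central holds: the saddle point is central.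

There remains the energy. As to conventions, energies are given in electronic energy at M06-2X/def2-TZVP//B3LYP-D3(BJ)/def2-SVP in the gas phase, unless something else is named, and a barrier is counted from the separated molecules. A decomposition at the level of the geometry is available for the two molecules as they are deformed at the saddle point, and the electronic distortion energy of partner B at B3LYP-D3(BJ)/def2-SVP in the gas phase, 43.9 kcal/mol, is larger than that of partner A, 15.2 kcal/mol. Set against these costs is an electronic interaction energy of -11.7 kcal/mol between the two distorted partners at the transition state at B3LYP-D3(BJ)/def2-SVP in the gas phase. The resulting climb at that same level is a 47.5 kcal/mol barrier in electronic energy above the separated molecules at B3LYP-D3(BJ)/def2-SVP in the gas phase. The single-point refinement on the same geometry yields a 53.8 kcal/mol barrier in electronic energy above the separated molecules at M06-2X/def2-TZVP//B3LYP-D3(BJ)/def2-SVP in the gas phase. For this last quantity, the blind forecast of 35.0 kcal/mol for the barrier in electronic energy above the separated molecules at M06-2X/def2-TZVP//B3LYP-D3(BJ)/def2-SVP in the gas phase lies 18.8 kcal/mol under the calculated value.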